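In `C[CH2:3][OH:5].COC[N:2]=[CH2:8]>>C[CH:3]=[O:5].COC[NH:2][CH3:8]`, H3-C8 forms, H5-N2 forms, H3-C3 breaks and O5-H5 breaks. The step drawn here, read from left to right, is an uncatalysed transfer of two hydrogens from an alcohol to an imine. On the left, the carbon C3 carries a methyl group, H3 and the oxygen O5, and O5 carries H5. The nitrogen N2 carries the methoxymethyl group and is joined to C8, a methylene end. Read from the labels, H5 passes from O5 to N2, and H3 passes from C3 to C8. C3-O5 rises to a double bond, and C8-N2 drops to a single bond. On the right, C3 and O5 stand in a carbonyl group, and C8 has become a methyl group on N2. The methoxymethyl group stands on N2 on both sides of the drawing.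

The saddle point of this step and the minima on both sides were optimised at B3LYP-D3(BJ)/def2-SVP. B3LYP-D3(BJ)/6-31G(d) and B3LYP-D3(BJ)/def2-TZVP enter as single points on those geometries. How high is the barrier for this transfer of two hydrogens? How far does its number differ from one level to another, and which way does each shift go? What happens to the energy between the two sides of the step at each level?

Unless something else is named, an energy here is an electronic energy at B3LYP-D3(BJ)/def2-SVP in the gas phase and a barrier is counted from the separated molecules. The three levels differ in basis set, so the shifts come one basis set at a time. Going from B3LYP-D3(BJ)/def2-SVP to B3LYP-D3(BJ)/6-31G(d)//B3LYP-D3(BJ)/def2-SVP, in electronic energy in the gas phase, raises the barrier, counted from the separated molecules, by 2.2 kcal/mol. For the second basis set, going from B3LYP-D3(BJ)/def2-SVP to B3LYP-D3(BJ)/def2-TZVP//B3LYP-D3(BJ)/def2-SVP, in electronic energy in the gas phase, raises the barrier, counted from the separated molecules, by 6.3 kcal/mol. As for the height of this saddle point, the barrier in electronic energy above the separated molecules in the gas phase, always with the saddle point and the minima on both sides as optimised at B3LYP-D3(BJ)/def2-SVP, comes to 16.8 kcal/mol at B3LYP-D3(BJ)/def2-SVP, 19.0 kcal/mol at B3LYP-D3(BJ)/6-31G(d) and 23.1 kcal/mol at B3LYP-D3(BJ)/def2-TZVP.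

Now the two sides of the drawn equation. The step comes with a -12.7 kcal/mol reaction energy between the separate, relaxed molecules of the two sides, in electronic energy at B3LYP-D3(BJ)/def2-SVP in the gas phase. The second value is a -13.5 kcal/mol reaction energy between the separate, relaxed molecules of the two sides, in electronic energy at B3LYP-D3(BJ)/6-31G(d)//B3LYP-D3(BJ)/def2-SVP in the gas phase. The third value is a -11.2 kcal/mol reaction energy between the separate, relaxed molecules of the two sides, in electronic energy at B3LYP-D3(BJ)/def2-TZVP//B3LYP-D3(BJ)/def2-SVP in the gas phase.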